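The bonds to be made in `CC[C:6]#[N+:5][O-:2].CCS(=O)(=O)[C:8]#[N:1]>>CCS(=O)(=O)[c:8]1[o:2][n:5][c:6](CC)[n:1]1` are C6-N1 and O2-C8. As drawn, from left to right, this step is a 1,3-dipolar cycloaddition of a nitrile oxide to a cyano group. Each new bond joins an atom of one partner to an atom of the other: C6 and O2 belong to `CC[C:6]#[N+:5][O-:2]`, N1 and C8 to `CCS(=O)(=O)[C:8]#[N:1]`. In the nitrile oxide, C6 carries an ethyl group and is triply bonded to N5; N5 bears a formal positive charge and is singly bonded to O2, which bears a formal negative charge. On the other side, C8 carries the ethylsulfonyl group through sulfur and is triply bonded to N1. Formal charges are absent from the cyano partner and from the product as drawn.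

The product as drawn holds a five-membered ring. Its atoms run from O2 to N5, C6, N1 and C8, and C8 closes back onto O2. The ethyl group stays on C6 and the ethylsulfonyl group stays on C8. In the ring, N5 is bonded to O2 and C6, and N1 to C6 and C8. C6-N5 and N1-C8 are drawn as triple bonds on the left and as ring bonds on the right, and N5-O2 stands in the ring too. The drawings alone leave the position and the height of the transition state open.

Here the level is B3LYP-D3(BJ)/def2-SVP in the gas phase, energies are told in electronic energy and a barrier is measured from the complex of the two partners, save where something else is named. The charges are IAO charges and the bond orders are of Wiberg's kind, in the IAO basis. The pairs to watch on the climb are C6 with N1 and O2 with C8. 24% into the stretch of the path in which the bonds change, the electronic energy at B3LYP-D3(BJ)/def2-SVP in the gas phase stands at 13.5 kcal/mol above the complex of the two partners; C6-N1 is 2.20 Å long (bond order 0.18), O2-C8 is 2.28 Å long (0.16).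

Where on this stretch does the transition state lie? The transition state comes at 35% of the stretch of the path in which the bonds change. How high does it stand? The calculation arrives at a barrier that comes to 14.5 kcal/mol above the complex of the two partners, in electronic energy at B3LYP-D3(BJ)/def2-SVP in the gas phase. Beside it stands a barrier that comes to 16.4 kcal/mol above the complex of the two partners, in electronic energy at ωB97M-V/def2-TZVP//B3LYP-D3(BJ)/def2-SVP in the gas phase. How far have the two forming bonds come at that point? The two forming bonds have made 22% of their change in bond order at the transition state, on average: by that measure (under 40% early, over 60% late) it is early; where it lies on the way, in per cent of the stretch, is another measure. The path runs in one stage.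

Past the saddle point the same pairs are the ones to read, C6 with N1 and O2 with C8, each now joined within the ring. 100% into the stretch of the path in which the bonds change, the electronic energy at B3LYP-D3(BJ)/def2-SVP in the gas phase stands at 38.2 kcal/mol below the complex of the two partners; C6-N1 is 1.42 Å long (bond order 1.16), O2-C8 is 1.42 Å long (1.06). At 100% of that stretch the path is not yet at its end: the energy there lies 9.3 kcal/mol above the minimum at the product end of the path. The step carries a reaction energy of -47.5 kcal/mol between the minima at the two ends of the path, in electronic energy at B3LYP-D3(BJ)/def2-SVP in the gas phase.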